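Shown `N#Cc1cccc(-c2ccc[n:1][c:6]2[N:5]=[N+:9]=[N-:8])c1>>N#Cc1cccc(-c2ccc[n:1]3[c:6]2[n:5][n:9][n:8]3)c1`, the forecaster reasoned that the cost would lie in bending the nearly linear azide chain toward N1, in losing the conjugation of the azide and, mistakenly, in deconjugating the lone pair of the pyridine nitrogen, a pair that lies in the ring plane and is not conjugated to begin with. As drawn, from left to right, this step is an azide-tetrazole ring closure. The azide group stands on C6, the ring carbon next to N1, and the other neighbour of C6 bears a phenyl ring with a cyano group on it. The product `N#Cc1cccc(-c2cccn3nnnc23)c1` has a five-membered ring of four nitrogens and one carbon, fused to the six-membered ring.

The forecaster thought that the pyridine ring and the cyano group would both draw electron density away from N1, probably wrongly in the case of the ring, whose carbons lose density to N1. A less nucleophilic N1 should make the bond to N8 somewhat harder to form. It judged that the remote position of the cyano group and the biaryl twist should weaken this effect. It argued that the aryl group beside C6 would leave the approach of N8 to N1 open. The forecaster concluded that the barrier would sit a bit above that of a plain electron-rich azidoazine.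

For the transition state, the N1-N8 distance was expected to stay well inside the van der Waals contact and well outside the bond of the closed ring, with the azide only partly bent. The forecaster pictured a geometry roughly midway between the linear azide and the closed ring. It assumed a reaction close to thermoneutral, and it concluded that the transition state would be central.

The calculation takes up the same questions in turn: the height of the barrier, the length of the new bond and the look of the transition state. Energies enter here, and barriers are counted from the reactant at its lowest located minimum; unless something else is named they are given in free energy (harmonic, 1 M), in the gas phase, at ωB97M-V/def2-TZVP//B3LYP-D3(BJ)/def2-SVP. The optimised saddle point has a single imaginary frequency of 267i cm-1, and the path has a single stage. For the climb to this structure the calculation gives a barrier in free energy (harmonic, 1 M) above the reactant at its lowest located minimum at ωB97M-V/def2-TZVP//B3LYP-D3(BJ)/def2-SVP in the gas phase that comes to 19.9 kcal/mol. The blind forecast of 22.0 kcal/mol for the barrier in free energy (harmonic, 1 M) above the reactant at its lowest located minimum at ωB97M-V/def2-TZVP//B3LYP-D3(BJ)/def2-SVP in the gas phase lies 2.1 kcal/mol over the calculated value. The step as a whole comes with a -3.6 kcal/mol reaction energy in free energy (harmonic, 1 M) between the separate, relaxed molecules of the two sides at ωB97M-V/def2-TZVP//B3LYP-D3(BJ)/def2-SVP in the gas phase. At this level the step is more downhill than the nearly thermoneutral reaction that the forecaster assumed.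

Next comes the geometry of the new bond. Along the path this bond ends at an N1-N8 distance of 1.35 Å at the product end of the path, and the saddle point itself shows an N1-N8 distance of 2.01 Å at the transition state. The forecast of 1.95 Å for N1-N8 is 0.06 Å shorter than the calculated value and counts as a hit.

Turning to the electrons, bond orders are Wiberg bond orders in the IAO basis and charges are IAO charges, at B3LYP-D3(BJ)/def2-SVP. At the ring end of the new bond the calculation has -0.31 e on N1 at the reactant end of the path and then -0.18 e on N1 at the transition state. The azide end carries -0.12 e on N8 at the reactant end of the path and then -0.06 e on N8 at the transition state. The saddle point has N1-N8 with a bond order of 0.42, C6-N5 with a bond order of 1.17 and N9-N8 with a bond order of 2.12. N1-N8 stands at 34% of its change in bond order. The blind forecast that the transition state would be central does not hold: this is an early transition state.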